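Look at the alkene first. In `[CH2:2]=[C:5](C)OC` the carbon C5 carries a methoxy group and a methyl group, and its partner C2 is a bare methylene end. The other molecule, `[CH2:7]=[N+:6]=[N-:3]`, is a chain of three atoms: the methylene carbon C7, the central nitrogen N6 and the terminal nitrogen N3. Nothing but hydrogen sits on C7, and N3 has no substituent at all. The central nitrogen carries the formal plus charge and N3 the formal minus.

Each end of the chain has to bond to one end of the alkene and a five-membered ring comes out, so what remains open is which way round the two molecules meet. Either way C5-C2 drops to a single bond, and C7-N6 drops to a single bond. On the path named substituted carbon at carbon, C7-C5 forms and N3-C2 forms: `[CH2:7]=[N+:6]=[N-:3].CO[C:5](C)=[CH2:2]>>CO[C@:5]1(C)[CH2:7][N:6]=[N:3][CH2:2]1`. Its ring is `CO[C:5]1(C)[CH2:7][N:6]=[N:3][CH2:2]1`, with the methoxy-bearing carbon bonded to two ring carbons. On the path named substituted carbon at nitrogen, C7-C2 forms and N3-C5 forms: `[CH2:7]=[N+:6]=[N-:3].CO[C:5](C)=[CH2:2]>>CO[C@:5]1(C)[N:3]=[N:6][CH2:7][CH2:2]1`. Its ring is `CO[C@@:5]1(C)[CH2:2][CH2:7][N:6]=[N:3]1`, with the methoxy-bearing carbon bonded directly to N3.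

Which way round should the two molecules meet? The forecaster reasoned that C7 would be the nucleophilic end of the dipole. The forecaster thought that C2 would accept a new bond from C7 most easily, since C2 should have the larger frontier-orbital amplitude, but this mistook C2 for the electrophilic end: in this enol ether it is the nucleophilic end, and its larger amplitude is in the HOMO. The forecaster reasoned that C5 could carry partial positive character with help from the oxygen lone pair. The forecaster judged that the slim nitrogen end would bond to the substituted C5 at less cost than the carbon end with its two hydrogens. From that mistaken view of C2, the forecaster argued that joining C7 to C5 and N3 to C2 would be electronically backward, though this is the polarity-matched pairing. The forecaster expected that the substituted carbon at nitrogen path would have the lower barrier.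

Unless something else is named, an energy here is an electronic energy at ωB97M-V/def2-TZVP on geometries from B3LYP-D3(BJ)/def2-SVP in the gas phase, and a barrier is counted from the separated molecules. On the two barriers, the blind forecast that the substituted carbon at nitrogen path would have the lower barrier does not hold: the barrier in electronic energy above the separated molecules at ωB97M-V/def2-TZVP//B3LYP-D3(BJ)/def2-SVP in the gas phase on the substituted carbon at nitrogen path, 23.6 kcal/mol, and that on the substituted carbon at carbon path, 24.3 kcal/mol, are about the same.

Now the saddle points themselves, where the reacting atoms form a ring of five atoms on both paths. Bond orders are Wiberg bond orders in the IAO basis, at B3LYP-D3(BJ)/def2-SVP. One optimised structure has lengths of 2.20 Å for C7-C5 and 2.27 Å for N3-C2 at the transition state of the substituted carbon at carbon path. In bond order, C7-C5 stands at 38% of its change in bond order, and N3-C2 stands at 34% of its change in bond order. The rival structure has lengths of 2.21 Å for C7-C2 and 2.41 Å for N3-C5 at the transition state of the substituted carbon at nitrogen path. Counted the same way, C7-C2 stands at 36% of its change in bond order, and N3-C5 stands at 26% of its change in bond order.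

Where do these two structures sit along the reaction? The transition state is early in both paths.

Set side by side, the barrier in electronic energy above the separated molecules at ωB97M-V/def2-TZVP//B3LYP-D3(BJ)/def2-SVP in the gas phase of the substituted carbon at carbon path and that of the substituted carbon at nitrogen path lie 0.7 kcal/mol apart, which counts as about the same. The substituted carbon at nitrogen path and the substituted carbon at carbon path lie too close to name a winner.

Anyone planning to make either ring also wants to know where the products end up: the reaction energy in electronic energy between the separate, relaxed molecules of the two sides at ωB97M-V/def2-TZVP//B3LYP-D3(BJ)/def2-SVP in the gas phase on the substituted carbon at nitrogen path, -35.9 kcal/mol, is lower than that on the substituted carbon at carbon path, -32.2 kcal/mol. The level used for the geometries has its own barriers too: the barrier in electronic energy above the separated molecules at B3LYP-D3(BJ)/def2-SVP in the gas phase on the substituted carbon at carbon path, 20.5 kcal/mol, is higher than that on the substituted carbon at nitrogen path, 19.0 kcal/mol.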